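Start with what is drawn: `[H]/N=[C:1](\[O:8][C:5](C)=O)[CH:6](C)C>>C[C:5](=O)[CH:6](C)C.N=[C:1]=[O:8]`. C1 carries three things: a doubly bonded nitrogen with its hydrogen, the oxygen O8, and C6, the central carbon of an isopropyl group. C6 has two methyl groups and one hydrogen of its own. O8 is joined on its other side to C5, the carbonyl carbon of an acetyl group, and C5 also carries a methyl group and its doubly bonded oxygen. The isopropyl group stands on C1 and the acetyl group stands on O8, so C1 and O8 are the two atoms between them.

The products are the ketone `C[C:5](=O)[CH:6](C)C` and the small molecule `N=[C:1]=[O:8]`. In the ketone, C5 has kept its methyl group and its carbonyl oxygen and has taken on the isopropyl group. In the small molecule, C1 has kept its nitrogen and O8. Reading across the arrow, C6-C5 forms, C6-C1 and C5-O8 break, and C1-O8 rises to a double bond. The isopropyl group passes from C1 to C5, and the reacting atoms C1, O8, C5 and C6 form a ring of four atoms in the transition state.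

What follows is electronic energy at B3LYP-D3(BJ)/def2-SVP in the gas phase wherever nothing else is named, with each barrier counted from the minimum at the reactant end of the path. By bond order is meant the Wiberg bond order in the IAO basis. The atoms to watch along the path are C6 and C5, with C1 and O8 beside them. 3% into the stretch of the path in which the bonds change, the electronic energy at B3LYP-D3(BJ)/def2-SVP in the gas phase stands at 19.7 kcal/mol above the minimum at the reactant end of the path; C6-C5 is 2.48 Å long (bond order 0.01), C6-C1 is 1.53 Å long (0.95), C5-O8 is 1.41 Å long (0.90).

Where does the transition state lie? The transition state lies at 60% of the stretch of the path in which the bonds change. Judged by how far the bond changes have come at the transition state, 57% on average (under 40% early, over 60% late), the transition state is central; the per cent of the stretch says where it lies on the way, which is another measure.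

How high is that transition state? The calculation gives an 84.8 kcal/mol barrier in electronic energy above the minimum at the reactant end of the path at B3LYP-D3(BJ)/def2-SVP in the gas phase. Beside it stands an 87.7 kcal/mol barrier in electronic energy above the minimum at the reactant end of the path at ωB97M-V/def2-TZVP//B3LYP-D3(BJ)/def2-SVP in the gas phase.

At C5 one bond goes and one comes: do the two change together or one after the other? Along the path C6-C5 lags behind C5-O8. C5-O8 is half changed at 43% of the stretch of the path in which the bonds change, and C6-C5 is half changed at 66% of that stretch.

Look once more at C5, with O8 on one side and C6 on the other, and at C6 with its link to C1. 51% into the stretch of the path in which the bonds change, the electronic energy at B3LYP-D3(BJ)/def2-SVP in the gas phase stands at 80.1 kcal/mol above the minimum at the reactant end of the path; C6-C5 is 2.11 Å long (bond order 0.22), C6-C1 is 1.95 Å long (0.59), C5-O8 is 1.84 Å long (0.41).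

At 51% of that stretch the path is not yet at its end: the energy there lies 83.3 kcal/mol above the minimum at the product end of the path. The calculation has a reaction energy of -3.2 kcal/mol in electronic energy between the minima at the two ends of the path at B3LYP-D3(BJ)/def2-SVP in the gas phase.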